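`CC(C)(C)[C:7]#[N+:8][N-:5]C.C[C:1]#[C:6]C(F)F`

Two bonds have to be made, C7-C6 and N5-C1, and the drawing breaks none: `CC(C)(C)[C:7]#[N+:8][N-:5]C.C[C:1]#[C:6]C(F)F>>CC(C)(C)[c:7]1[n:8][n:5](C)[c:1](C)[c:6]1C(F)F`. As drawn, from left to right, this step is a 1,3-dipolar cycloaddition of a nitrile imine to an alkyne.

I read the partners now. In the left partner, C7 carries the tert-butyl group and is triple-bonded to N8. N8 holds the positive formal charge. N5 holds the negative formal charge and a methyl group. In the right partner, C1 carries a methyl group, C6 carries a difluoromethyl group, and the two carbons share a triple bond. I join C7 to C6 and N5 to C1. That closes a ring of five atoms: C7, N8, N5, C1, C6. The formal charges are gone in the drawn product.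

The structures are settled, and the open matters are numbers. How high is the barrier of this step? What becomes of "the barrier" when I go from bare electronic energy to the other kinds of energy? Where does the step end?

I commit to a convention now: energies are given in electronic energy at ωB97M-V/def2-TZVP//B3LYP-D3(BJ)/def2-SVP in the gas phase, unless something else is named, and a barrier is counted from the complex of the two partners.

I start from the bare electronic energy. The saddle point has a barrier of 10.7 kcal/mol above the complex of the two partners, in electronic energy at ωB97M-V/def2-TZVP//B3LYP-D3(BJ)/def2-SVP in the gas phase.

Now I add zero-point energy. The calculation then arrives at a barrier of 11.1 kcal/mol above the complex of the two partners, in electronic energy with zero-point energy at ωB97M-V/def2-TZVP//B3LYP-D3(BJ)/def2-SVP in the gas phase.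

Next I write down a barrier of 10.0 kcal/mol above the complex of the two partners, in enthalpy at ωB97M-V/def2-TZVP//B3LYP-D3(BJ)/def2-SVP in the gas phase.

Then comes free energy, with every vibration treated as harmonic. Here the step has a barrier of 14.7 kcal/mol above the complex of the two partners, in free energy (harmonic, 1 atm) at ωB97M-V/def2-TZVP//B3LYP-D3(BJ)/def2-SVP in the gas phase.

Now the soft vibrations. The treatment of low modes after Grimme gives each vibration an entropy between that of a harmonic oscillator and that of a free rotor, the softer the vibration the closer to the rotor, while zero-point energy and enthalpy stay harmonic. With that treatment I get a barrier of 12.9 kcal/mol above the complex of the two partners, in free energy (low modes after Grimme, 1 atm) at ωB97M-V/def2-TZVP//B3LYP-D3(BJ)/def2-SVP in the gas phase.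

The standard state comes next. I switch to the molar one. The harmonic free energy now stands at a barrier of 14.7 kcal/mol above the complex of the two partners, in free energy (harmonic, 1 M) at ωB97M-V/def2-TZVP//B3LYP-D3(BJ)/def2-SVP in the gas phase. The low-mode treatment on the same footing gives a barrier of 12.9 kcal/mol above the complex of the two partners, in free energy (low modes after Grimme, 1 M) at ωB97M-V/def2-TZVP//B3LYP-D3(BJ)/def2-SVP in the gas phase.

That settles the climb. Where does the step lead?

This step has a reaction energy between the minima at the two ends of the path, in electronic energy at ωB97M-V/def2-TZVP//B3LYP-D3(BJ)/def2-SVP in the gas phase that comes to -107.6 kcal/mol.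

The second calculation has a reaction energy between the minima at the two ends of the path, in electronic energy at B3LYP-D3(BJ)/def2-SVP in the gas phase that comes to -103.8 kcal/mol.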